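I start from the drawing: `c1ccc([C:8]([CH:9]=[C:6]=[O:3])=[O:7])cc1.C[C:1]#[CH:5]>>C[c:1]1[c:6](=[O:3])[cH:9][c:8](-c2ccccc2)[o:7][cH:5]1`.

The forecaster pictured a four-atom unit running from O7 through C8 and C9 to C6. It expected the two alkyne carbons, C1 and C5, to add across the ends of that unit.

I check the atoms before going on. O7 is double-bonded to C8. C8 carries the phenyl group and is joined to C9. C9 is double-bonded to C6, and C6 is double-bonded to O3. C1 carries the methyl group and is triple-bonded to C5. C5 carries a hydrogen. In the product, O7 is joined to C5 and C6 is joined to C1. The product has a six-membered ring. Two bonds form: O7-C5 and C6-C1. C9-C6 drops to a single bond. O7-C8 drops to a single bond. C8-C9 gains double-bond character. C5-C1 drops from a triple to a double bond.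

The step drawn here, read from left to right, is a [4+2] cycloaddition of an alpha-oxoketene with an alkyne to a 4H-pyran-4-one.

Partner A is `[O:3]=[C:6]=[CH:9][C:8](=[O:7])c1ccccc1`, which bears O3, C6, O7, C8 and C9, and partner B is `[CH:5]#[C:1]C`, which bears C1 and C5.

Now I go back to the forecaster's reasoning and take it one guess at a time.

The forecaster judged C6 to be strongly electrophilic. It reasoned that its place between O3 and the acyl group would make it reach for C1 first. The forecaster expected C6-C1 to be the more advanced bond. It thought O7 a weak nucleophile. It thought C5 only modestly activated. It expected O7-C5 to stay behind. The forecaster guessed a distance for each contact, with O7-C5 the longer of the two.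

The forecaster reasoned that an alkyne would be a stiffer and less polarizable partner than an alkene. It expected the ketene to have to bend out of linearity at C6. These two costs should set the height of the barrier, counted from the complex of the two partners. It guessed one number for that barrier.

The forecaster reasoned that the partial C6-C1 bond would carry the main interaction. It expected the ring to be still open at O7-C5. It judged the transition state central because it expected real progress in the carbon-carbon bond.

I turn to the calculation, one question at a time.

How long is O7-C5 at the saddle point? The calculation has O7-C5 measuring 2.19 Å at the transition state. The forecast of 2.50 Å for O7-C5 came out 0.31 Å too long. The finished ring has O7-C5 measuring 1.35 Å at the product end of the path.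

How long is C6-C1 at the saddle point? The optimised structure carries C6-C1 measuring 2.10 Å at the transition state. The forecast of 2.15 Å for C6-C1 came out 0.05 Å too long, which counts as a hit. In the finished ring I read C6-C1 measuring 1.48 Å at the product end of the path.

Next I ask how high the climb is. Energies are given in electronic energy at B3LYP-D3(BJ)/def2-TZVP//B3LYP-D3(BJ)/def2-SVP in the gas phase, unless something else is named, and a barrier is counted from the complex of the two partners. The computed step has a barrier of 23.8 kcal/mol in electronic energy above the complex of the two partners at B3LYP-D3(BJ)/def2-TZVP//B3LYP-D3(BJ)/def2-SVP in the gas phase. The blind forecast of 24.0 kcal/mol for the barrier in electronic energy above the complex of the two partners at B3LYP-D3(BJ)/def2-TZVP//B3LYP-D3(BJ)/def2-SVP in the gas phase came out 0.2 kcal/mol too high, which counts as a hit.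

What lies between the two ends? The path has a single stage. For the whole step I note a reaction energy of -51.3 kcal/mol in electronic energy between the minima at the two ends of the path at B3LYP-D3(BJ)/def2-TZVP//B3LYP-D3(BJ)/def2-SVP in the gas phase.

Now the electrons. By bond order is meant the Wiberg bond order in the IAO basis, by charge the IAO charge, at B3LYP-D3(BJ)/def2-SVP. Inside partner A I read a bond order of 1.22 for C8-C9 at the transition state, a bond order of 1.57 for O7-C8 and a bond order of 1.44 for C9-C6. The ketene oxygen carries a bond order of 1.93 for O3-C6. Partner B shows a bond order of 2.46 for C5-C1.

I commit to the charges next. Partner A has taken up 0.16 e of charge at the transition state, and partner B has given up 0.16 e of charge at the transition state. I set -0.25 e on C5 at the reactant end of the path beside -0.06 e on C5 at the transition state. Then I set 0.50 e on C6 at the reactant end of the path beside 0.42 e on C6 at the transition state.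

My final question concerns the two new bonds. The bond order of O7-C5 at the transition state, 0.20, is smaller than that of C6-C1, 0.33. O7-C5 has made 17% of its change in bond order at the transition state, and C6-C1 has made 32% of its change in bond order. On average the two forming bonds stand at 24% of their change in bond order. The calculation adds a synchronicity of 0.70 at the transition state. The blind forecast that the transition state would be central does not hold: this is an early transition state.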